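Notes to self on what "the barrier" means for one addition step, `CC#[C-:4].C=C[C:7](C1CC1)=[O:3]>>C=C[C@@:7](C1CC1)([C:4]#CC)[O-:3]`. Start with the drawings. The anion `[C-:4]#CC` carries its formal negative charge on C4, the end carbon of a triple bond whose other end bears a methyl group. The ketone `C=C[C:7](=[O:3])C1CC1` has C7 double-bonded to O3, with a vinyl group on one side of C7 and a three-membered carbon ring on the other. In the product `C=C[C@:7]([O-:3])([C:4]#CC)C1CC1` the bond C4-C7 forms, C7-O3 drops to a single bond, and the formal negative charge sits on O3.

The forecaster reasoned that the anion on C4 is a comparatively stabilised one that would still attack readily. It reasoned that the vinyl group and the ring should make the carbonyl somewhat poorer as a target for attack. The forecaster thought that the anion's solvent shell would have to be partly given up as charge moves toward oxygen, so that a real climb should appear. For the reaction energy, the forecaster argued that a new carbon-carbon single bond would outweigh the cost of the carbonyl pi bond and of the conjugation, and it expected a clear release of energy.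

Convention before any number: what follows is electronic energy at ωB97M-V/def2-TZVP on geometries from B3LYP-D3(BJ)/ma-def2-SVP (with p functions on hydrogen) in a conductor-like polarizable continuum model of dimethyl sulfoxide wherever nothing else is named, with each barrier counted from the separated molecules; the geometries were optimised in that medium too. For the bare climb the calculation finds a barrier in electronic energy above the separated molecules at ωB97M-V/def2-TZVP//B3LYP-D3(BJ)/ma-def2-SVP (with p functions on hydrogen) in a conductor-like polarizable continuum model of dimethyl sulfoxide that comes to 6.8 kcal/mol. On that height: the blind forecast of 4.0 kcal/mol for the barrier in electronic energy above the separated molecules at ωB97M-V/def2-TZVP//B3LYP-D3(BJ)/ma-def2-SVP (with p functions on hydrogen) in a conductor-like polarizable continuum model of dimethyl sulfoxide lies 2.8 kcal/mol under the calculated value. Across the whole step there is a reaction energy of -9.6 kcal/mol in electronic energy between the separate, relaxed molecules of the two sides at ωB97M-V/def2-TZVP//B3LYP-D3(BJ)/ma-def2-SVP (with p functions on hydrogen) in a conductor-like polarizable continuum model of dimethyl sulfoxide. The blind forecast of -20.0 kcal/mol for the reaction energy in electronic energy between the separate, relaxed molecules of the two sides at ωB97M-V/def2-TZVP//B3LYP-D3(BJ)/ma-def2-SVP (with p functions on hydrogen) in a conductor-like polarizable continuum model of dimethyl sulfoxide lies 10.4 kcal/mol under the calculated value.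

Now the kinds of energy, one at a time, same saddle point throughout. With the vibrational ground level counted in, going from electronic energy to electronic energy with zero-point energy at B3LYP-D3(BJ)/ma-def2-SVP (with p functions on hydrogen) in a conductor-like polarizable continuum model of dimethyl sulfoxide moves the barrier, counted from the separated molecules, by 0.3 kcal/mol, which counts as about the same. The enthalpy of activation is the enthalpy of the saddle point minus that of the starting molecules, meaning electronic energy plus zero-point and thermal terms. Here, going from electronic energy to enthalpy at B3LYP-D3(BJ)/ma-def2-SVP (with p functions on hydrogen) in a conductor-like polarizable continuum model of dimethyl sulfoxide moves the barrier, counted from the separated molecules, by 0.1 kcal/mol, which counts as about the same. The next kind gives a barrier in free energy (harmonic, 1 atm) above the separated molecules at ωB97M-V/def2-TZVP//B3LYP-D3(BJ)/ma-def2-SVP (with p functions on hydrogen) in a conductor-like polarizable continuum model of dimethyl sulfoxide that comes to 16.5 kcal/mol. Treating the soft vibrations differently leads to a barrier in free energy (low modes after Grimme, 1 atm) above the separated molecules at ωB97M-V/def2-TZVP//B3LYP-D3(BJ)/ma-def2-SVP (with p functions on hydrogen) in a conductor-like polarizable continuum model of dimethyl sulfoxide that comes to 17.7 kcal/mol. Changing the standard state of the harmonic value yields a barrier in free energy (harmonic, 1 M) above the separated molecules at ωB97M-V/def2-TZVP//B3LYP-D3(BJ)/ma-def2-SVP (with p functions on hydrogen) in a conductor-like polarizable continuum model of dimethyl sulfoxide that comes to 14.6 kcal/mol. With both changes made, I have a barrier in free energy (low modes after Grimme, 1 M) above the separated molecules at ωB97M-V/def2-TZVP//B3LYP-D3(BJ)/ma-def2-SVP (with p functions on hydrogen) in a conductor-like polarizable continuum model of dimethyl sulfoxide that comes to 15.8 kcal/mol.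

Finally the functionals and basis sets, side by side: on the geometries optimised at B3LYP-D3(BJ)/ma-def2-SVP (with p functions on hydrogen), the saddle point's and those of the minima on both sides, the barrier in electronic energy above the separated molecules in a conductor-like polarizable continuum model of dimethyl sulfoxide comes to 6.1 kcal/mol at B3LYP-D3(BJ)/ma-def2-SVP (with p functions on hydrogen), 6.8 kcal/mol at B3LYP-D3(BJ)/def2-TZVP, 6.2 kcal/mol at M06-2X/def2-TZVP and 6.8 kcal/mol at ωB97M-V/def2-TZVP.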